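`C[N+:4](=[CH2:9])[CH2-:3].C1CC1[C:8]#[CH:1]>>C[N:4]1[CH2:9][CH:1]=[C:8](C2CC2)[CH2:3]1`

`C/[N+:4]([CH2-:3])=[CH:9]/C.C1CC1[C:8]#[CH:1]>>C[N:4]1[CH2:3][C:8](C2CC2)=[CH:1][C@H:9]1C`

One class holds both reactions shown: taken from left to right as drawn, either one is a 1,3-dipolar cycloaddition of an azomethine ylide to an alkyne.

Both reactions take the same alkyne, with a cyclopropyl group on C8 and a hydrogen on C1, and both build the same kind of ring. On the left-hand side of each stands that alkyne beside an azomethine ylide: N4 carries a methyl group and a formal positive charge, it is double-bonded to C9 and single-bonded to C3, and C3 is a methylene end with a formal negative charge. On the right-hand side of each stands one neutral molecule, a five-membered ring of N4, C9, C1, C8 and C3. Two bonds are new there, C9-C1 and C3-C8. C9-N4 drops to a single bond. The triple bond between C1 and C8 is a double bond on the right-hand side, and the formal charges on N4 and C3 are gone. The one change of group sits on C9, an atom whose bonds change. In the hydrogen member C9 carries two hydrogens on the left-hand side and two on the right-hand side. In the methyl member one of those hydrogens is a methyl group, on both sides, and C9 on the right-hand side is a stereocentre.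

The structures of reactants and products were optimised once, at B3LYP-D3(BJ)/def2-SVP, and both levels use them; the reaction energies compared are electronic ones, for the gas phase; a difference of 1.0 kcal/mol or less is too close to call; above that, the lower reaction energy is the more negative or less positive one; a reaction energy is, for both members, the difference between the separate, relaxed molecules of the two sides, left-hand side subtracted from right-hand side. Taken at B3LYP-D3(BJ)/def2-SVP, the reaction energy is -85.1 kcal/mol in the hydrogen member's case and -83.0 kcal/mol in the methyl member's; the difference comes to 2.1 kcal/mol, and the lower value belongs to the hydrogen member. The hydrogen member's reaction energy at ωB97M-V/def2-TZVP amounts to -86.5 kcal/mol, the methyl member's to -84.7 kcal/mol: the hydrogen member is lower in reaction energy by 1.8 kcal/mol. Subtracting the hydrogen member's reaction energy from the methyl member's gives the energy of a formal exchange: the methyl member's reaction forwards, the hydrogen member's backwards. On going from B3LYP-D3(BJ)/def2-SVP to ωB97M-V/def2-TZVP the reaction energy of the hydrogen member shifts by -1.4 kcal/mol, the one of the methyl member by -1.7 kcal/mol; the difference between the two changes by 0.3 kcal/mol, from +2.1 kcal/mol to +1.8 kcal/mol. From 374 reactions of this class 545 pairs were formed and counted: by size, reaction energies shift by 3.6 kcal/mol in the median and differences change by 0.8 kcal/mol; eight in ten differences change by no more than 1.9 kcal/mol; of 468 pairs with a lower member at B3LYP-D3(BJ)/def2-SVP, that member is still the lower at ωB97M-V/def2-TZVP in 447, the other one in none, and the call is too close in 21; that count includes this pair. If a further pair from the class is to be judged, take the difference as it stands at B3LYP-D3(BJ)/def2-SVP and use that value at ωB97M-V/def2-TZVP: eight pairs out of ten stay within 1.9 kcal/mol; the ranking is kept in 447 of 468 ranked pairs; one reaction energy alone shifts by 3.6 kcal/mol in the median, at least double the 0.8 kcal/mol of a difference; the 1.9 kcal/mol reflects how the differences scatter, not how accurate either level is. The rule, applied to this pair, misses by 0.3 kcal/mol, within the 1.9 kcal/mol allowed; the ranking is the same both times: the hydrogen member lies lower at B3LYP-D3(BJ)/def2-SVP and at ωB97M-V/def2-TZVP.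

How often such an estimate holds was counted on some computed cases of the class; for further cases it may hold less often.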